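Which bonds have to be made and broken in `N#CC[C:1]1=[CH:2][C:6](=O)[C@@H:4]1Cl>>N#CC/[C:1]([CH:2]=[C:6]=O)=[CH:4]/Cl`?

The step drawn here, read from left to right, is an electrocyclic ring opening of a cyclobutenone to a vinylketene.

One bond has to be broken: C6-C4. Every other change is a change of order between atoms that are already joined. C6-C2 rises to a double bond, C1-C4 rises to a double bond, and C2-C1 drops to a single bond. Those four bonds are the whole list, and they all belong to one step.

Now let us see where they stand in the reactant, and take it slowly. The reactant is a four-membered carbon ring, and all four of its ring atoms carry a label. Go round it in order: C1 is doubly bonded to C2, C2 is singly bonded to C6, C6 is singly bonded to C4, and C4 is singly bonded to C1. C6 is the carbonyl carbon of the ring ketone, and it keeps its double bond to oxygen in both structures. C1 bears a cyanomethyl group, attached through its methylene end. The carbons of that group carry no labels, and none of their bonds is on the list. C2 bears one hydrogen. C4 bears one hydrogen and the chlorine, and as drawn it is the one stereocentre of the reactant.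

The product, `N#CC/[C:1]([CH:2]=[C:6]=O)=[CH:4]/Cl`, is an open chain with two new ends. At one end is the ketene unit, in which C6 now bears only C2 and the oxygen. At the other is a new alkene, in which C4 bears its hydrogen and chlorine and is a stereocentre no longer. As drawn, the chlorine stands trans to the cyanomethyl group across C1-C4.

B3LYP-D3(BJ)/def2-SVP, gas phase, for energies, geometries and harmonic frequencies alike; in this class one molecule passes through the saddle point, and both barriers count from the reactant at its lowest located minimum.

Vibrations keep half a quantum each even at absolute zero: the zero-point energy; its change on the way to the saddle point goes into the barrier.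

A correction of -1.7 kcal/mol leads from 33.1 kcal/mol in electronic energy to 31.4 kcal/mol with zero-point energy.

Over 606 counted reactions of the class: a median of -1.7 kcal/mol, -1.9 kcal/mol to -1.5 kcal/mol for four in five.

A margin of 0.2 kcal/mol around the electronic barrier less 1.7 kcal/mol took in at least four in five of these reactions: keep it for a further reaction.

33.1 kcal/mol less 1.7 kcal/mol leaves 31.4 kcal/mol; computed: 31.4 kcal/mol; the gap, 0.0 kcal/mol, lies inside the margin.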